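Two bonds have to be made in `c1ccc([C:2]#[N+:4][S-:5])cc1.Brc1ccc([C:3]#[CH:6])cc1>>Brc1ccc(-[c:3]2[c:2](-c3ccccc3)[n:4][s:5][cH:6]2)cc1`: C2-C3 and S5-C6. Nothing is drawn as breaking outright, yet C2-N4 and C3-C6, each a triple bond on the left, stand on the right as bonds of a ring. The phenyl group sits on C2 and the bromophenyl group on C3, while C6 keeps its hydrogen. The product carries a five-membered ring with a nitrogen and a sulfur side by side.

The step drawn here, read from left to right, is a 1,3-dipolar cycloaddition of a nitrile sulfide to an alkyne.

One saddle point lies between these two ends, but what exactly is its barrier? A sceptic asks three things before quoting any height. From which point is the climb counted? What does the choice of method do to the number? And what does the surrounding medium do to it?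

A height needs its terms, and unless something else is named, an energy here is an electronic energy at ωB97M-V/def2-TZVP on geometries from B3LYP-D3(BJ)/def2-SVP in the gas phase and a barrier is counted from the separated molecules. On those terms the step has an 8.9 kcal/mol barrier above the separated molecules, in electronic energy at ωB97M-V/def2-TZVP//B3LYP-D3(BJ)/def2-SVP in the gas phase.

Must the count start from separated molecules? The same saddle point also carries a 17.3 kcal/mol barrier above the complex of the two partners, in electronic energy at ωB97M-V/def2-TZVP//B3LYP-D3(BJ)/def2-SVP in the gas phase. How far apart do the two zeros lie at the level that made the geometries? Counted from the complex of the two partners the barrier in electronic energy at B3LYP-D3(BJ)/def2-SVP in the gas phase is 10.6 kcal/mol higher than counted from the separated molecules. Keep basis-set superposition in mind: with a double-zeta basis, partners that sit close use each other's basis functions, so the complex and the saddle point both come out a few kcal/mol too low relative to the separated molecules.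

Now the method. What does each level give for one and the same set of structures? The barrier in electronic energy above the separated molecules in the gas phase, always with the saddle point and the minima on both sides as optimised at B3LYP-D3(BJ)/def2-SVP, comes to 5.0 kcal/mol at B3LYP-D3(BJ)/def2-SVP, 7.6 kcal/mol at B3LYP-D3(BJ)/def2-TZVP, 9.9 kcal/mol at M06-2X/6-31G(d), 11.4 kcal/mol at M06-2X/def2-TZVP and 8.9 kcal/mol at ωB97M-V/def2-TZVP.

Each of these can be set against the level that made the geometries. One comparison keeps the functional and swaps the basis set: from B3LYP-D3(BJ)/def2-SVP to B3LYP-D3(BJ)/def2-TZVP//B3LYP-D3(BJ)/def2-SVP the barrier, counted from the separated molecules, rises by 2.6 kcal/mol; both barriers are in electronic energy in the gas phase. A second swaps both: from B3LYP-D3(BJ)/def2-SVP to M06-2X/6-31G(d)//B3LYP-D3(BJ)/def2-SVP the barrier, counted from the separated molecules, rises by 4.9 kcal/mol; both barriers are in electronic energy in the gas phase. A third swaps both as well: from B3LYP-D3(BJ)/def2-SVP to M06-2X/def2-TZVP//B3LYP-D3(BJ)/def2-SVP the barrier, counted from the separated molecules, rises by 6.4 kcal/mol; both barriers are in electronic energy in the gas phase.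

What remains is the medium, with two solvents and two continuum models for each. Take the first solvent: at B3LYP-D3(BJ)/def2-SVP, in electronic energy, a conductor-like polarizable continuum model of toluene in place of the gas phase raises the barrier, counted from the separated molecules, by 1.6 kcal/mol. With its second model, at B3LYP-D3(BJ)/def2-SVP, in electronic energy, the SMD (solvation model based on density) continuum model of toluene in place of the gas phase raises the barrier, counted from the separated molecules, by 3.3 kcal/mol. Then comes the second solvent, with the first model: at B3LYP-D3(BJ)/def2-SVP, in electronic energy, a conductor-like polarizable continuum model of acetonitrile in place of the gas phase raises the barrier, counted from the separated molecules, by 3.0 kcal/mol. Its second model completes the set: at B3LYP-D3(BJ)/def2-SVP, in electronic energy, the SMD (solvation model based on density) continuum model of acetonitrile in place of the gas phase raises the barrier, counted from the separated molecules, by 3.7 kcal/mol.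

Where does the step lead?

The path closes with a -76.8 kcal/mol reaction energy between the minima at the two ends of the path, in electronic energy at ωB97M-V/def2-TZVP//B3LYP-D3(BJ)/def2-SVP in the gas phase.

The same path carries a -66.8 kcal/mol reaction energy between the minima at the two ends of the path, in electronic energy at B3LYP-D3(BJ)/def2-SVP in the gas phase.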